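Which bonds change when this nitrile imine meets this alkyne, and what does the barrier of the step look like?

Start with the groups on the reacting atoms, as drawn: `C[C:2]#[N+:9][N-:8]c1ccccc1.CO[C:3]#[CH:4]>>CO[c:3]1[n:8](-c2ccccc2)[n:9][c:2](C)[cH:4]1`. As drawn, from left to right, this step is a 1,3-dipolar cycloaddition of a nitrile imine to an alkyne. In the nitrile imine, `C[C:2]#[N+:9][N-:8]c1ccccc1`, the chain runs C2, N9, N8: C2 carries a methyl group and is triple-bonded to N9, which bears the formal positive charge, and N9 is joined to N8, which bears the formal negative charge and a phenyl group. In the alkyne, `CO[C:3]#[CH:4]`, C3 carries a methoxy group through its oxygen, C4 carries one hydrogen, and a triple bond joins the two. Two bonds form: C2-C4 links the methyl-bearing carbon to the hydrogen-bearing alkyne carbon, and N8-C3 links the phenyl-bearing nitrogen to the methoxy-bearing carbon. The ring of the product, `CO[c:3]1[n:8](-c2ccccc2)[n:9][c:2](C)[cH:4]1`, has five atoms, and C4 stands in it between C2 and C3. C2-N9 and C4-C3, each drawn triple in its reactant, are ring bonds there.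

A solvent model enters by single points alone, on the geometries optimised in the gas phase; the barriers told here are electronic energies, all at B3LYP-D3(BJ)/def2-SVP; each barrier stands above the separated molecules. In the gas phase this step's barrier is 4.0 kcal/mol; in a conductor-like polarizable continuum model of acetonitrile it is 5.4 kcal/mol, and the shift is +1.4 kcal/mol. Across the 341 steps counted in this class, this change of medium moves the barrier by +2.1 kcal/mol in the median; +1.3 kcal/mol to +3.1 kcal/mol covers eight of ten steps; this step is one of the counted; it lies within that span. If a further step of this class is in question, the class's rule gives that step's barrier in the conductor-like model of acetonitrile as the one in the gas phase plus 2.1 kcal/mol, in most cases within 1.0 kcal/mol, the span's greatest distance from the median; the margin is on the shift alone, not on how true the continuum model is. Taking this step as the case, 4.0 kcal/mol plus 2.1 kcal/mol is 6.1 kcal/mol; the barrier computed in the conductor-like model of acetonitrile is 5.4 kcal/mol, a distance of 0.7 kcal/mol, inside the margin; with nothing added the gap would be 1.4 kcal/mol.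

How often such an estimate holds was counted on some computed cases of the class; for further cases it may hold less often.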